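I start with what the forecaster could see. It saw the two structures, the bonds that change, the level and the medium. It saw no number of the calculation. Partner A is `C=[CH:1]C`, which bears C1 and H1, and partner B is `[H]/[N:5]=[CH:6]/[CH:8]=[CH:7]/O`, which bears N5, C6, C7 and C8.

I read the structures myself. H1 sits on C1, the internal alkene carbon, beside the methyl group. C1 keeps its double bond to the methylene end. C7 carries the hydroxyl group. N5 closes the chain at the other end.

Now the changes. C7-C1 forms. N5-H1 forms. C1-H1 breaks. N5-C6 drops to a single bond. C8-C6 rises to a double bond. C7-C8 drops to a single bond. I count the reacting atoms: C1, H1, N5, C6, C8 and C7. That makes a ring of six atoms at the transition state.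

The forecaster reasoned that a vinylic carbon-hydrogen bond would be strong and costly to break. It reasoned that no allylic stabilization would soften that cleavage. The forecaster judged partner B the more cooperative side. It thought N5 a good acceptor of hydrogen. The forecaster assumed that the hydroxyl group on C7 would help that end reach toward C1. The forecaster concluded that the barrier should be set by the mismatch between the strong bond on C1 and the chain of partner B. The forecaster expected C1-H1 to be stretched at the transition state, with C7-C1 still long. The forecaster reasoned that the strength of C1-H1 would give a central transition state, balanced between bond breaking and bond making.

I turn to the calculation. The path runs in one stage. I fix the terms for every energy: unless something else is named, an energy here is an electronic energy at ωB97M-V/def2-TZVP on geometries from B3LYP-D3(BJ)/def2-SVP in the gas phase, and a barrier is counted from the complex of the two partners.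

First, the cost of reshaping the partners. The electronic distortion energy of partner B at B3LYP-D3(BJ)/def2-SVP in the gas phase, 22.6 kcal/mol, is smaller than that of partner A, 27.2 kcal/mol. I now set the whole balance down: the 27.2 kcal/mol of electronic energy to distort partner A, the 22.6 kcal/mol of electronic energy to distort partner B and the electronic interaction energy of -18.1 kcal/mol between them add up to the barrier of 31.7 kcal/mol in electronic energy above the separated molecules at B3LYP-D3(BJ)/def2-SVP in the gas phase. My target is a barrier in electronic energy above the complex of the two partners at ωB97M-V/def2-TZVP//B3LYP-D3(BJ)/def2-SVP in the gas phase that comes to 40.3 kcal/mol. The blind forecast of 44.0 kcal/mol for the barrier in electronic energy above the complex of the two partners at ωB97M-V/def2-TZVP//B3LYP-D3(BJ)/def2-SVP in the gas phase lies 3.7 kcal/mol over the calculated value.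

For the whole step I note a reaction energy in electronic energy between the minima at the two ends of the path at ωB97M-V/def2-TZVP//B3LYP-D3(BJ)/def2-SVP in the gas phase that comes to -17.3 kcal/mol.

Which orbital pair sits closest? I write down the HOMO of partner A at -7.0 eV at B3LYP-D3(BJ)/def2-SVP and the LUMO of partner B at -0.9 eV at B3LYP-D3(BJ)/def2-SVP. The gap from the HOMO of partner A to the LUMO of partner B at B3LYP-D3(BJ)/def2-SVP, 6.1 eV, is smaller than the gap from the HOMO of partner B to the LUMO of partner A at B3LYP-D3(BJ)/def2-SVP, 6.6 eV.

On to the geometry, and the new carbon-carbon bond comes up now. I note a C7-C1 distance of 1.53 Å at the product end of the path. I set beside it a C7-C1 distance of 2.14 Å at the transition state. The forecast of 2.10 Å for C7-C1 is 0.04 Å shorter than the calculated value and counts as a hit.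

Now the bond that H1 leaves. I begin with a C1-H1 distance of 1.10 Å at the reactant end of the path and move on to a C1-H1 distance of 1.37 Å at the transition state. The forecast of 1.38 Å for C1-H1 is 0.01 Å longer than the calculated value and counts as a hit.

For the receiving end I write an N5-H1 distance of 1.29 Å and an N5-H1 distance of 1.02 Å at the product end of the path.

How far has each bond come? I need one convention for that: bond orders are Wiberg bond orders in the IAO basis and charges are IAO charges, at B3LYP-D3(BJ)/def2-SVP. The bonds that form and break show a bond order of 0.37 for C7-C1 at the transition state, a bond order of 0.46 for N5-H1 and a bond order of 0.43 for C1-H1. The chain of partner B shows a bond order of 1.46 for N5-C6, a bond order of 1.44 for C8-C6 and a bond order of 1.32 for C7-C8.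

I convert these into progress. Take the new carbon-carbon bond: C7-C1 stands at 38% of its change in bond order. The two bonds to H1 come next: N5-H1 stands at 51% of its change in bond order, and C1-H1 stands at 54% of its change in bond order. I compare that pair: at the transition state, C1-H1 and N5-H1 are about equally far along. Then the three bonds as a group: on average the three forming and breaking bonds stand at 48% of their change in bond order at the transition state.

One question remains, the look of the transition state. The blind forecast that the transition state would be central holds: this is a central transition state.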